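The forecaster had the drawn structures and the list of bonds that change, and it had no number from the calculation. The step as drawn is `[H]/N=C(/N[CH2:5]C)[C:6]#[N:8]>>[H]/N=C1/N[C@H:5](C)/[C:6]1=[N:8]\[H]`. C5 is the methylene carbon of the ethyl group, bonded to the chain nitrogen, to a methyl group, to H5 and to one further hydrogen. C6 and N8 are the carbon and the nitrogen of the cyano group. C5-C6 forms, N8-H5 forms and C5-H5 breaks. C5 and C6 are linked through two atoms, so a four-membered ring closes in the product.

The forecaster reasoned that H5 would have to move between two atoms only beginning to interact. It thought orbital overlap would be poor in a tight cyclic arrangement. The forecaster judged that the neighbouring groups would help only modestly. The forecaster guessed a figure for the barrier from these points. At the saddle point the C5-C6 bond should be substantially formed but still incomplete. The C5-H5 bond should be well stretched at that point. The forecaster expected the product to lie uphill of the reactant. The forecaster inferred a late transition state from that uphill character and from the new ring.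

For the energies that follow, the level is ωB97M-V/def2-TZVP//B3LYP-D3(BJ)/def2-SVP in the gas phase and the energies are given in electronic energy, unless something else is named; a barrier is counted from the minimum at the reactant end of the path. For this step the calculation gives a barrier of 99.0 kcal/mol in electronic energy above the minimum at the reactant end of the path at ωB97M-V/def2-TZVP//B3LYP-D3(BJ)/def2-SVP in the gas phase. The blind forecast of 62.0 kcal/mol for the barrier in electronic energy above the minimum at the reactant end of the path at ωB97M-V/def2-TZVP//B3LYP-D3(BJ)/def2-SVP in the gas phase was 37.0 kcal/mol too low. The same calculation has a reaction energy in electronic energy between the minima at the two ends of the path at ωB97M-V/def2-TZVP//B3LYP-D3(BJ)/def2-SVP in the gas phase that comes to 13.4 kcal/mol.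

The geometry comes next. The structure at the saddle point has a single imaginary frequency of 1974i cm-1, and the path has a single stage. The path opens with C5-H5 measuring 1.10 Å at the reactant end of the path, and the optimised saddle point has C5-H5 measuring 1.84 Å at the transition state. The forecast of 1.45 Å for C5-H5 was 0.39 Å too short. The carbon-carbon contact ends with C5-C6 measuring 1.55 Å at the product end of the path, and the saddle point shows C5-C6 measuring 2.07 Å at the transition state. The forecast of 2.12 Å for C5-C6 was 0.05 Å too long, which counts as a hit. On the receiving side of the hydrogen, the saddle point holds N8-H5 measuring 1.34 Å, and the path ends with N8-H5 measuring 1.03 Å at the product end of the path.

How far each bond has come is a question for the electronic structure, and here charges are IAO charges and bond orders are Wiberg bond orders in the IAO basis, at B3LYP-D3(BJ)/def2-SVP. The computed saddle point carries a C5-C6 bond order of 0.32 at the transition state, an N8-H5 bond order of 0.28 and a C5-H5 bond order of 0.11. Beside these stands a C6-N8 bond order of 2.15. The moving hydrogen bears 0.14 e on H5 at the reactant end of the path and 0.38 e on H5 at the transition state. Its new partner bears -0.20 e on N8 at the reactant end of the path and -0.34 e on N8 at the transition state. In the imaginary mode, C5-H5 makes up 61% of the stretching of the three forming and breaking bonds in the imaginary mode, N8-H5 makes up 38% of the stretching of the three forming and breaking bonds in the imaginary mode, and C5-C6 makes up 1% of the stretching of the three forming and breaking bonds in the imaginary mode.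

The bond orders also give the progress of each change. C5-H5 has covered 89% of the way to its product bond order at the transition state. C5-C6 has covered 34% of the way to its product bond order, and N8-H5 has covered 31% of the way to its product bond order. C5-C6 and N8-H5 are about equally far along at the transition state. The three forming and breaking bonds have made 51% of their change in bond order on average at the transition state, with a synchronicity of 0.64 at the transition state. As for the position of the saddle point on the path, the blind forecast that the transition state would be late does not hold: the saddle point is central.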